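`C[Si](C)(C)C[n:1]1[n:8][c:4](C)[o:7][c:9]1=O>>C[Si](C)(C)C[N-:1][N+:8]#[C:4]C.O=[C:9]=[O:7]`

`COc1cccc(-[n:1]2[n:8][c:4](C)[o:7][c:9]2=O)c1>>COc1cccc([N-:1][N+:8]#[C:4]C)c1.O=[C:9]=[O:7]`

Each of the two reactions drawn here, read from left to right, is a loss of carbon dioxide from a 1,3,4-oxadiazol-2(3H)-one to a nitrile imine.

The two structures differ at one position, the group on N1, an atom that loses a bond in the reaction. The (trimethylsilyl)methyl member has a methylene carbon on N1, and that carbon is bonded to a silicon atom bearing three methyl groups. The 3-methoxyphenyl member has a benzene ring on N1, joined through one ring carbon, with a methoxy group meta to that carbon. Everything else in the drawings is common to both members. Each reactant is a five-membered ring of N1, N8, C4, O7 and C9. N1 is bonded to N8 and to C9; N8 is joined by a double bond to C4, which bears a methyl group; C4 is bonded to O7, and O7 to C9, which carries a carbonyl oxygen outside the ring. In both members two ring bonds break, C4-O7 and N1-C9, and the drawing shows no bond forming. The ring opens into two products. One is carbon dioxide, made up of C9, O7 and the carbonyl oxygen, and in it C9-O7 rises to a double bond. The other is the nitrile imine, a chain of C4, N8 and N1 in which C4-N8 rises to a triple bond; N8 has a formal positive charge, N1 has a formal negative charge and keeps the varied group, and C4 keeps its methyl group.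

Every barrier below is computed at B3LYP-D3(BJ)/def2-SVP in the gas phase; one set of geometries, from B3LYP-D3(BJ)/def2-SVP, serves both kinds of energy, and the harmonic frequencies come from there too; the two barriers have the same kind of zero: the reactant at its lowest located minimum; no lower barrier is named where the two lie within 1.0 kcal/mol; for the free energies every molecule counts as an ideal gas at 1 atm and 298.15 K.

The (trimethylsilyl)methyl member comes to a barrier of 55.0 kcal/mol in electronic energy, the 3-methoxyphenyl member to one of 53.9 kcal/mol; between the two lies a gap of 1.1 kcal/mol, the 3-methoxyphenyl member being the lower.

In free energy the barrier is 50.6 kcal/mol for the (trimethylsilyl)methyl member and 48.3 kcal/mol for the 3-methoxyphenyl member; the 3-methoxyphenyl member's is the lower by 2.3 kcal/mol.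

The change from electronic energy to free energy moves the (trimethylsilyl)methyl member's barrier by -4.4 kcal/mol and the 3-methoxyphenyl member's by -5.6 kcal/mol; with its sign, as the 3-methoxyphenyl member's barrier less the (trimethylsilyl)methyl member's, the gap reads -1.1 kcal/mol and then -2.3 kcal/mol: a move of 1.2 kcal/mol.

With 86 pairs of 41 reactions of this class counted, a barrier's move has a median size of 5.6 kcal/mol, a gap's move one of 0.5 kcal/mol, and eight of ten gaps move by no more than 1.2 kcal/mol; counted over the 29 pairs whose gap is called in electronic energy: the same order in free energy in 28, the other order in none, too close to call in 1; this pair is among those counted.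

Turning to a further pair of the class, the gap in electronic energy carries over to free energy as it is, within 1.2 kcal/mol in eight cases of ten; a single barrier is another matter: its median move, 5.6 kcal/mol, is at least twice the gap's, 0.5 kcal/mol; none of these numbers says how accurate the harmonic treatment is.

Here the gap moves by 1.2 kcal/mol, which is within the allowance of 1.2 kcal/mol; the 3-methoxyphenyl member has the lower barrier in electronic energy and in free energy alike: the order holds.

How often such an estimate holds was counted on some computed cases of the class; for further cases it may hold less often.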